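On seeing `C=C(C#N)/C(C)=N/N` and `C=C=C(C)N(N)C#N`, the forecaster thought of a shift of the cyano group from one end of a three-atom backbone to the other. The labelled reaction is `C=[C:8]([C:5]#N)/[C:1](C)=[N:7]/N>>C=[C:8]=[C:1](C)[N:7](N)[C:5]#N`. The drawn structures give the bookkeeping. C5 is the carbon of the cyano group, and in the reactant it is bonded to C8, which also carries a terminal methylene group. C8 is joined to C1, the carbon with the methyl group, and C1 is double-bonded to N7, which bears an amino group. In the product the cyano group sits on N7. The bond C8-C5 breaks and the bond N7-C5 forms. C1-C8 rises to a double bond, so that C8 becomes the middle carbon of an allene. C1-N7 drops to a single bond. The four atoms C5, C8, C1 and N7 make up the ring of the transition state.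

The forecaster reasoned that a cyano group migrates readily, since its carbon could bridge both ends of the backbone at once. It reasoned that no separated ion pair would be needed. Against this, the forecaster expected the bridged arrangement over C1 to cost energy through its tight angles, and it expected the product to lie somewhat above the reactant. The amino-substituted nitrogen was thought to pull the cyano carbon toward itself, which should bring the barrier below that of an all-carbon analogue. From this balance the forecaster guessed its barrier. For the geometry, the forecaster pictured C5 roughly midway between its two partners, with both partial bonds of much the same length. The breaking bond was expected to be somewhat the longer of the two, since the forecaster judged nitrogen the more compact and more nucleophilic partner. With bonding expected to be shared almost evenly between the two ends, the forecaster concluded that the transition state would be central.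

The geometry of the saddle point comes next. For the new bond to nitrogen the calculation gives N7-C5 at 1.47 Å at the transition state, and the forecast of 1.95 Å for N7-C5 is 0.48 Å longer than the calculated value. For reference, the same calculation places N7-C5 at 1.34 Å at the product end of the path. The bond to carbon starts with C8-C5 at 1.45 Å at the reactant end of the path. At the saddle point the calculation gives C8-C5 at 1.90 Å at the transition state, and the forecast of 2.05 Å for C8-C5 is 0.15 Å longer than the calculated value and counts as a hit.

The height of the saddle point is the next question, and a convention is needed for it: unless something else is named, an energy here is an electronic energy at ωB97M-V/def2-TZVP on geometries from B3LYP-D3(BJ)/def2-SVP in the gas phase, and a barrier is counted from the minimum at the reactant end of the path. The calculation gives a barrier in electronic energy above the minimum at the reactant end of the path at ωB97M-V/def2-TZVP//B3LYP-D3(BJ)/def2-SVP in the gas phase that comes to 74.0 kcal/mol. On the barrier: the blind forecast of 38.0 kcal/mol for the barrier in electronic energy above the minimum at the reactant end of the path at ωB97M-V/def2-TZVP//B3LYP-D3(BJ)/def2-SVP in the gas phase lies 36.0 kcal/mol under the calculated value. For the step as a whole the calculation gives a reaction energy of 33.0 kcal/mol in electronic energy between the minima at the two ends of the path at ωB97M-V/def2-TZVP//B3LYP-D3(BJ)/def2-SVP in the gas phase.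

What remains is how far the bonding has been rearranged at the saddle point. A word on the terms: by bond order is meant the Wiberg bond order in the IAO basis, by charge the IAO charge, at B3LYP-D3(BJ)/def2-SVP. According to the calculation, the path runs in one stage. The migrating carbon shows a bond order of 0.90 for N7-C5 at the transition state and a bond order of 0.47 for C8-C5. Along the backbone the calculation gives a bond order of 1.39 for C1-C8 and a bond order of 1.28 for C1-N7. Counted as progress, N7-C5 has made 77% of its change in bond order, and C8-C5 has made 56% of its change in bond order. By the same count, on average the two forming and breaking bonds stand at 66% of their change in bond order. On the position of the transition state: the blind forecast that the transition state would be central does not hold: the saddle point is late.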